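`CC(=O)c1ccc([C:10]2=[CH:7][C:2](=[O:3])[C:1](=[O:5])[N:8]2C)cc1`

Two bonds have to be broken, N8-C1 and C1-C2. No new bond has to be made between atoms that were apart, as the drawn reaction has it: `CC(=O)c1ccc([C:10]2=[CH:7][C:2](=[O:3])[C:1](=[O:5])[N:8]2C)cc1>>CC(=O)c1ccc(/[C:10]([CH:7]=[C:2]=[O:3])=[N:8]\C)cc1.[C-:1]#[O+:5]`. As drawn, from left to right, this step is a loss of carbon monoxide from a pyrrole-2,3-dione to an imidoylketene. The reactant is built on a five-membered ring of one nitrogen and four carbons, running N8, C1, C2, C7, C10 and back to N8. N8 bears a methyl group and has no hydrogen. C1 carries O5 as a carbonyl oxygen and stands between N8 and C2, the lactam position of the ring. C2 carries O3 as a ketone oxygen, so the ring has two carbonyl carbons side by side at C1 and C2. C7 is the one ring carbon with a hydrogen, and it is double-bonded to C10. C10 is bonded to N8 and C7 in the ring and bears an aryl group outside it: a phenyl ring with an acetyl group para to C10. Nothing changes in that aryl group, its acetyl group included, or at the methyl group. N8-C1 and C1-C2 both belong to C1 and both are ring bonds, so the ring opens and C1 leaves with O5 as a separate molecule. C1-O5 rises to a triple bond. In the open chain, N8-C10 rises to a double bond, an imine with the methyl group on N8. C2-C7 rises to a double bond, a ketene ending in O3, and C2 now has two neighbours, C7 and O3. C7-C10 drops to a single bond, and C7 with its hydrogen links the imine carbon to the ketene. Barriers from the reactant at its lowest located minimum, in electronic energy, in the gas phase, on geometries optimised at B3LYP-D3(BJ)/def2-SVP. 45.4 kcal/mol at B3LYP/def2-SVP, 45.2 kcal/mol at B3LYP-D3(BJ)/def2-SVP: this step's barrier moves by -0.2 kcal/mol between the two. Among the 84 steps of its class computed alike the median move is -0.5 kcal/mol; between -1.0 kcal/mol and -0.1 kcal/mol lie eight of ten: this step lies inside that span. The class's median move, -0.5 kcal/mol, is small: what counts on a next step of this class computed alike is the allowance: the barrier at B3LYP/def2-SVP with the median added came within 0.5 kcal/mol of the barrier at B3LYP-D3(BJ)/def2-SVP in eight of ten or more of these steps. This step's own sum, 44.9 kcal/mol, misses its barrier at B3LYP-D3(BJ)/def2-SVP by 0.3 kcal/mol: within the allowance.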